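We have the same two starting molecules on the board for both paths, the nitrone `CC(=O)/[CH:4]=[N+:2](/C)[O-:5]` and the alkyne `COC(=O)OC[C:9]#[CH:7]`, and what differs between the paths is which end of the one meets which end of the other. In the nitrone, N2 stands between C4 and O5, with a methyl group on N2 and a carbonyl group on C4. In the alkyne, C7 is the terminal carbon, carrying its hydrogen, and C9 is the substituted carbon, carrying the methylene group that links it to the carbonate.

Let us draw the first way of joining them: `CC(=O)/[CH:4]=[N+:2](/C)[O-:5].COC(=O)OC[C:9]#[CH:7]>>COC(=O)OC[C:9]1=[CH:7][O:5][N:2](C)[C@@H:4]1C(C)=O`. Here C4-C9 forms and O5-C7 forms, and the substituted carbon ends up bound to the carbon of the nitrone. We read around the ring of the product `COC(=O)OC[C:9]1=[CH:7][O:5][N:2](C)[C@@H:4]1C(C)=O`: C9, C7, O5, N2, C4 and back to C9, five atoms, with the carbonate arm on C9 next to C4.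

Now the second way: `CC(=O)/[CH:4]=[N+:2](/C)[O-:5].COC(=O)OC[C:9]#[CH:7]>>COC(=O)OC[C:9]1=[CH:7][C@@H:4](C(C)=O)[N:2](C)[O:5]1`. This time C4-C7 forms and O5-C9 forms, and the substituted carbon ends up bound to oxygen. Around the ring of the product `COC(=O)OC[C:9]1=[CH:7][C@@H:4](C(C)=O)[N:2](C)[O:5]1` we meet C9, C7, C4, N2, O5 and back to C9, again five atoms, now with the carbonate arm on C9 next to O5. On either path two bonds form. On either path, too, the bond between C7 and C9 is triple on the left and double on the right, and C4-N2 is double on the left and single on the right.

That leaves us with some open questions. How far has each new bond come at the transition state of each path? Does either path open one bond well before the other? How high is each barrier above the separated molecules, and by how much do the two differ? And what sets the two transition states apart?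

We settle our yardstick for bonds and atoms: the bond orders are of Wiberg's kind, in the IAO basis and the charges are IAO charges, at B3LYP-D3(BJ)/def2-SVP.

Take the substituted carbon at carbon path. The reacting atoms form a ring of five atoms at its transition state, and the shape is s-trans. In the calculation, C4-C9 has covered 33% of the way to its product bond order at the transition state of the substituted carbon at carbon path, and O5-C7 has covered 33% of the way to its product bond order. Setting the two new bonds beside each other, at the transition state of the substituted carbon at carbon path, O5-C7 and C4-C9 are about equally far along.

Now the substituted carbon at oxygen path, again with a ring of five reacting atoms and again s-trans. Here C4-C7 has covered 35% of the way to its product bond order at the transition state of the substituted carbon at oxygen path, and O5-C9 has covered 29% of the way to its product bond order. Looking along the two paths, the transition state is early in both paths.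

How high are these two saddle points? Unless something else is named, an energy here is an electronic energy at ωB97M-V/def2-TZVP on geometries from B3LYP-D3(BJ)/def2-SVP in the gas phase and a barrier is counted from the separated molecules. With that on the board, from the substituted carbon at carbon path to the substituted carbon at oxygen path the barrier in electronic energy above the separated molecules at ωB97M-V/def2-TZVP//B3LYP-D3(BJ)/def2-SVP in the gas phase goes down by 1.3 kcal/mol, from 9.4 kcal/mol to 8.1 kcal/mol. The substituted carbon at oxygen path is favoured over the substituted carbon at carbon path, of the paths computed.

What differs, then, between the two transition states? We begin at the nitrone carbon: the charge on C4 at the transition state of the substituted carbon at carbon path, -0.08 e, and that at the transition state of the substituted carbon at oxygen path, -0.08 e, are about the same. Next comes the nitrone oxygen, where the substituted carbon at carbon path shows -0.40 e on O5 at the transition state of the substituted carbon at carbon path and the substituted carbon at oxygen path shows -0.42 e on O5 at the transition state of the substituted carbon at oxygen path.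

Then we turn to the two alkyne carbons. The substituted carbon at carbon path has -0.13 e on C7 at the transition state of the substituted carbon at carbon path and -0.10 e on C9. On the substituted carbon at oxygen path the same two atoms carry -0.25 e on C7 at the transition state of the substituted carbon at oxygen path and 0.01 e on C9.

And the two products, where do they stand against the starting molecules? The reaction energy in electronic energy between the separate, relaxed molecules of the two sides at ωB97M-V/def2-TZVP//B3LYP-D3(BJ)/def2-SVP in the gas phase on the substituted carbon at carbon path, -53.1 kcal/mol, and that on the substituted carbon at oxygen path, -53.5 kcal/mol, are about the same.

One further look at the two barriers, this time from the geometry calculation itself. The barrier in electronic energy above the separated molecules at B3LYP-D3(BJ)/def2-SVP in the gas phase on the substituted carbon at carbon path, 4.6 kcal/mol, and that on the substituted carbon at oxygen path, 4.0 kcal/mol, are about the same.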